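`N#CC[S@:3]([S:5][CH3:2])=[O:6]>>[CH2:2]=[S:5].N#CC[S:3][OH:6]`

`COc1cccc([S@@:3](=[O:6])[S:5][CH3:2])c1>>COc1cccc([S:3][OH:6])c1.[S:5]=[CH2:2]`

The two reactions shown share their class: either one, taken from left to right as drawn, is a syn elimination of a thiosulfinate over five centres, giving a thiocarbonyl compound and a sulfenic acid.

Both reactions share the same reacting end: a methyl group on S5, with C2 as its carbon and H2 as one of its hydrogens, and S5 joined to S3, which carries O6. The left-hand side of each is that one thiosulfinate molecule. The right-hand side of each is two molecules: the thiocarbonyl compound, built on C2 and S5, and a sulfenic acid, which holds S3, O6 and H2. Reading from left to right, H2-O6 forms, while H2-C2 breaks and S5-S3 breaks. C2-S5 rises to a double bond and, as drawn, S3-O6 drops to a single bond. The one group that is changed sits on S3. In the cyanomethyl member it is joined to S3 through its methylene carbon, with the cyano group further off. In the 3-methoxyphenyl member it is joined to S3 through a ring carbon, with the methoxy group further off on the ring. On the right-hand side each group is still on S3, now in the sulfenic acid.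

Right-hand side less left-hand side, taken between the separate, relaxed molecules of the two sides: that is either member's reaction energy; only the kind of energy changes; level and medium stay B3LYP-D3(BJ)/def2-SVP and the gas phase; which member has the lower, that is the more negative, reaction energy is said only for differences above 1.0 kcal/mol; the same structures, optimised at B3LYP-D3(BJ)/def2-SVP, are used for both kinds of energy, and the harmonic frequencies come from that level; the conditions behind a free energy are an ideal gas at 1 atm for each molecule, and 298.15 K; where one molecule becomes two, vibration is traded for the free motion of a further molecule, and the entropy so gained puts the reaction energy in free energy below the electronic one.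

The cyanomethyl member has a reaction energy of 19.6 kcal/mol in electronic energy, the 3-methoxyphenyl member one of 21.4 kcal/mol; the difference comes to 1.8 kcal/mol, and the lower value belongs to the cyanomethyl member.

In free energy, 5.8 kcal/mol is computed as the reaction energy of the cyanomethyl member, 7.8 kcal/mol as that of the 3-methoxyphenyl member; the difference comes to 2.0 kcal/mol, and the lower value belongs to the cyanomethyl member.

The difference, the 3-methoxyphenyl member's reaction energy less the cyanomethyl member's, is itself a reaction energy: that of a formal exchange, the 3-methoxyphenyl member's reaction run forwards and the cyanomethyl member's run backwards.

The cyanomethyl member's reaction energy shifts by -13.8 kcal/mol between electronic energy and free energy; the 3-methoxyphenyl member's shifts by -13.6 kcal/mol; the difference was +1.8 kcal/mol and becomes +2.0 kcal/mol: a change of 0.2 kcal/mol.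

From 51 reactions of this class 64 pairs were formed and counted: this change of the kind of energy shifts a reaction energy by 13.8 kcal/mol and the difference within a pair by 0.3 kcal/mol, median sizes; in eight pairs out of ten the difference changes by at most 0.7 kcal/mol; ranking is possible in electronic energy for 52 pairs: in free energy the ranking comes out the same in 50, opposite in none, too close to call in 2; this pair was itself counted.

Looking ahead to the next pair of this class, take the difference in free energy to be its value in electronic energy: within 0.7 kcal/mol of that value eight times out of ten; the lower member stays the lower in 50 of 52 pairs that can be ranked; the 0.3 kcal/mol of a difference compares with 13.8 kcal/mol for a reaction energy on its own: at least double; agreement between the two settings is counted; the accuracy of the harmonic treatment is a separate matter.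

Carried over unchanged, this pair's difference would be off by 0.2 kcal/mol, within the 0.7 kcal/mol allowed; and the cyanomethyl member keeps the lower reaction energy from electronic energy to free energy.

How often such an estimate holds was counted on some computed cases of the class; for further cases it may hold less often.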